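`C[Si](C)(C)[C-:6]([CH:3]=[CH2:1])[N+:9](C)=[CH2:5]>>C[Si](C)(C)[C:6]1=[CH:3][CH2:1][CH2:5][N:9]1C`

`C[N+:9]([C-:6](F)[CH:3]=[CH2:1])=[CH2:5]>>C[N:9]1[C:6](F)=[CH:3][CH2:1][CH2:5]1`

One class holds both reactions shown: taken from left to right as drawn, either one is a 1,5-electrocyclisation of a C-vinyl azomethine ylide.

One thing differs between the two drawings: the group on C6, a trimethylsilyl group in the trimethylsilyl member and a fluorine atom in the fluoro member. On the left-hand side, each member is an open chain. C6 carries a formal negative charge and a vinyl group, with C3 as the inner vinyl carbon and C1 as the terminal methylene. C6 is also bonded to N9, which carries a formal positive charge, a methyl group and a double bond to the methylene carbon C5. On the right-hand side, each member is a neutral five-membered ring made of N9, C5, C1, C3 and C6. The new bond is C5-C1, and no bond breaks. N9-C5 drops to a single bond, C3-C1 drops to a single bond, and C6-C3 rises to a double bond. The formal charges on C6 and N9 are gone. The changed group sits directly on C6 on both sides: on the charged carbon at the left, and on the ring carbon of the new double bond at the right. C6 stands next to C3 and N9, and these are bonded to C1 and C5 in turn.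

For both members the reaction energy is taken between the reactant and the product, each at its lowest located minimum, right-hand side less left-hand side; lower means more negative or less positive, and a lower member is named only where the two differ by more than 1.0 kcal/mol; the same structures, those optimised at B3LYP-D3(BJ)/def2-SVP, are used at both levels; only the level changes; the reaction energies stay electronic and in the gas phase.

The reaction energies at B3LYP/def2-SVP are -41.7 kcal/mol (the trimethylsilyl member) and -39.3 kcal/mol (the fluoro member): a difference of 2.4 kcal/mol, and the trimethylsilyl member lies lower.

At B3LYP-D3(BJ)/def2-SVP the reaction energy of the trimethylsilyl member is -41.0 kcal/mol and that of the fluoro member -39.8 kcal/mol: a difference of 1.2 kcal/mol, and the trimethylsilyl member lies lower.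

The fluoro member's reaction energy less the trimethylsilyl member's equals the energy of an exchange on paper, in which the fluoro member's reaction runs forwards and the trimethylsilyl member's backwards.

The step from B3LYP/def2-SVP to B3LYP-D3(BJ)/def2-SVP changes the reaction energy of the trimethylsilyl member by +0.7 kcal/mol and that of the fluoro member by -0.5 kcal/mol; the difference between the two changes by 1.2 kcal/mol, from +2.4 kcal/mol to +1.2 kcal/mol.

For 154 counted pairs from 112 reactions of the class, one reaction energy shifts by 0.6 kcal/mol and a pair's difference by 0.2 kcal/mol (median sizes); in eight pairs out of ten the difference changes by 0.8 kcal/mol at most; 129 pairs can be ranked at B3LYP/def2-SVP, and at B3LYP-D3(BJ)/def2-SVP the ranking is unchanged in 126, reversed in none and lost, as too close, in 3; this pair was itself counted for the class.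

In the case of one more pair from this class, the difference at B3LYP-D3(BJ)/def2-SVP can be put equal to the one at B3LYP/def2-SVP, a rule that is off by 0.8 kcal/mol or less eight times out of ten; the lower member stays the lower in 126 of 129 pairs that can be ranked; for a single reaction energy the median shift is 0.6 kcal/mol: at least twice a difference's 0.2 kcal/mol; agreement between the two settings is counted; the accuracy of either level is a separate matter.

The rule, applied to this pair, misses by 1.2 kcal/mol, outside the 0.8 kcal/mol allowed; at B3LYP/def2-SVP as at B3LYP-D3(BJ)/def2-SVP, the lower reaction energy belongs to the trimethylsilyl member.

How often such an estimate holds was counted on some computed cases of the class; for further cases it may hold less often.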